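`[Au+:2]<-1(<-[C:7](#[C:3]1c1cc(cc(C(=[O:1])C2C[C@@H](C(=O)OCC)N(N=2)C)c1[NH2:4])Cl)C)<-[P:5](C(C)C)(C(C)C)C(C)C>>[Au:2](<-[P:5](C(C)C)(C(C)C)C(C)C)[C:3]1=[C:7](C)[NH2+:4]c2c(C(=[O:1])C3C[C@@H](C(OCC)=O)N(N=3)C)cc(Cl)cc12`. Start at the ethyl ester, which hangs on a five-membered ring with two adjacent nitrogens, one of them carrying a methyl group. That ring joins a ketone, O1 on its carbon, and the ketone sits on a benzene ring that also carries a chlorine. Next to the ketone on the benzene ring comes the amine N4, one of its hydrogens named H4. Next to N4 comes the alkyne C3-C7, with C3 on the benzene ring and a methyl group on C7. Au2 holds that alkyne side-on. In the starting complex Au2 bears triisopropylphosphine. Geometries and energies rest on the neural network potential OrbMol v2. The complex is a cation with one charge, computed without a counterion. What happens here is the closure of a five-membered ring by a neighbouring heteroatom on a gold-bound alkyne. As the drawing has it, C7-N4 forms while Au2-C7 breaks.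

The drawing leaves some questions open. How far apart are C7 and N4 in the transition structure? Where does Au2 go once C7 leaves it? What becomes of the alkyne C3-C7? Does H4 keep its contact with O1? What does the climb cost, and where does the step end?

Take the new ring first. C7-N4 passes from 2.32 Å at the top of the barrier to 1.50 Å in the final form. Now the metal. Au2-C7 comes to 2.74 Å at the top of the barrier, against 2.31 Å in the starting form and 3.08 Å in the final form. Au2-C3 is 2.30 Å in the starting form, 2.11 Å at the top of the barrier and 2.07 Å in the final form. The angle Au2-C3-C7 moves from 75° in the starting form to 106° at the top of the barrier and to 128° in the final form. The angle P5-Au2-C3 is 174° at the top of the barrier and 179° in the final form. C3-C7 passes from 1.23 Å through 1.26 Å at the top of the barrier to 1.34 Å. At the top of the barrier the contact H4···O1 stands at 2.0 Å; it is 1.9 Å in the starting form and 2.2 Å in the final form.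

OrbMol v2 was fitted to ωB97M-V/def2-TZVPD; a small network trained at that level on similar steps corrected the electronic energies. The electronic energies hold no zero-point energy. Barriers count from the starting minimum, as gas-phase electronic energy, unless said otherwise. The step takes a climb of 15.5 kcal/mol in electronic energy to the saddle point. The barrier is that of one starting conformer. The end lies 10.8 kcal/mol below the start in electronic energy. The final form faces a return barrier of 26.3 kcal/mol in electronic energy. This step carries a free energy barrier of 15.6 kcal/mol at 298 K and one atmosphere (low modes treated after Grimme). In free energy at 298 K, end minus start is -7.6 kcal/mol. The correction enters the electronic energy only, and the thermal terms are the potential's own.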